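Start with what sits where in the step `CO[C:8]([O:6][C@@H:3](c1cccc([N+](=O)[O-])c1)[CH:7]=[CH2:1])=[CH2:9]>>CO[C:8](=[O:6])[CH2:9][CH2:1]/[CH:7]=[CH:3]/c1cccc([N+](=O)[O-])c1`. C8 carries a methoxy group and O6, and it is double-bonded to the methylene end C9. C3 carries O6, a nitro-substituted aryl ring and the vinyl carbon C7, whose far end is the methylene C1. The step drawn here, read from left to right, is a Claisen-type [3,3]-sigmatropic rearrangement of an allyl vinyl or allyl aryl ether, sulfide or amine. What changes, then? C9-C1 forms and O6-C3 breaks. C8-O6 and C3-C7 each rise to a double bond, while C9-C8 and C7-C1 each drop to a single bond. The six atoms C9, C8, O6, C3, C7 and C1 form the ring of the transition state, and its shape is a chair.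

How high should the climb be? The forecaster reasoned that the methoxy group on C8 should stabilize the positive character building at that carbon, so the barrier should sit beneath that of a bare allyl vinyl ether. The aryl ring on C3 should also stabilize the breaking of O6-C3, but the forecaster judged that the nitro group would blunt some of that benefit. And the whole step? The forecaster expected a strongly downhill reaction, since the ester would be much more stable than the starting ether. It reasoned that the new alkene at C3-C7 should also be conjugated with the aryl ring.

Now you need a convention. Energies are given in electronic energy at ωB97M-V/def2-TZVP//B3LYP-D3(BJ)/def2-SVP in the gas phase and a barrier is counted from the reactant at its lowest located minimum, unless something else is named. The climb to the chair saddle point comes out as a 22.8 kcal/mol barrier at ωB97M-V/def2-TZVP//B3LYP-D3(BJ)/def2-SVP in the gas phase, in electronic energy, above the reactant at its lowest located minimum. For this climb, the blind forecast of 24.0 kcal/mol for the barrier in electronic energy above the reactant at its lowest located minimum at ωB97M-V/def2-TZVP//B3LYP-D3(BJ)/def2-SVP in the gas phase was 1.2 kcal/mol too high, which counts as a hit.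

But which energy do you mean by the barrier? Begin with zero-point energy, where the calculation finds a 21.4 kcal/mol barrier at ωB97M-V/def2-TZVP//B3LYP-D3(BJ)/def2-SVP in the gas phase, in electronic energy with zero-point energy, above the reactant at its lowest located minimum. The enthalpy of activation is the heat content of the saddle point minus that of the reactant, with zero-point and thermal energy counted in. For this step you get a 21.2 kcal/mol barrier at ωB97M-V/def2-TZVP//B3LYP-D3(BJ)/def2-SVP in the gas phase, in enthalpy, above the reactant at its lowest located minimum. Next comes a 22.0 kcal/mol barrier at ωB97M-V/def2-TZVP//B3LYP-D3(BJ)/def2-SVP in the gas phase, in free energy (harmonic, 1 atm), above the reactant at its lowest located minimum. What about the low modes? Their treatment gives a 21.7 kcal/mol barrier at ωB97M-V/def2-TZVP//B3LYP-D3(BJ)/def2-SVP in the gas phase, in free energy (low modes after Grimme, 1 atm), above the reactant at its lowest located minimum. Now the standard state: the harmonic treatment gives a 22.0 kcal/mol barrier at ωB97M-V/def2-TZVP//B3LYP-D3(BJ)/def2-SVP in the gas phase, in free energy (harmonic, 1 M), above the reactant at its lowest located minimum, and the low-mode treatment gives a 21.7 kcal/mol barrier at ωB97M-V/def2-TZVP//B3LYP-D3(BJ)/def2-SVP in the gas phase, in free energy (low modes after Grimme, 1 M), above the reactant at its lowest located minimum.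

Where else can you start counting? The path has an end of its own on the reactant side, and there you find a 19.5 kcal/mol barrier at ωB97M-V/def2-TZVP//B3LYP-D3(BJ)/def2-SVP in the gas phase, in electronic energy, above the minimum at the reactant end of the path.

Where does the step lead? The path ends with a reaction energy of -40.9 kcal/mol at ωB97M-V/def2-TZVP//B3LYP-D3(BJ)/def2-SVP in the gas phase, in electronic energy, between the minima at the two ends of the path. The step shows a reaction energy of -42.2 kcal/mol at B3LYP-D3(BJ)/def2-SVP in the gas phase, in electronic energy, between the minima at the two ends of the path. The calculation also has a reaction energy of -38.5 kcal/mol at ωB97M-V/def2-TZVP//B3LYP-D3(BJ)/def2-SVP in the gas phase, in electronic energy, between the reactant and the product, each at its lowest located minimum. The blind forecast of -28.0 kcal/mol for the reaction energy in electronic energy between the reactant and the product, each at its lowest located minimum at ωB97M-V/def2-TZVP//B3LYP-D3(BJ)/def2-SVP in the gas phase was 10.5 kcal/mol too high.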